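One structure stands at the head of both paths, `C[C@]1(c2ccc(C#N)cc2)C=CCS1(=O)=O`, and what differs between them is the name of the alkene that leaves it: E on one path, Z on the other. With the reacting atoms labelled, the structure is `C[C@:1]1(c2ccc(C#N)cc2)[CH:3]=[CH:9][CH2:8][S:2]1(=O)=O`. Its ring has five atoms: S2, C1, C3, C9 and C8. S2 carries two doubly bonded oxygen atoms and is joined to C1 and to C8. C1 bears a methyl group and a para-cyanophenyl ring, C8 is a methylene carbon, and C3 and C9 share the one double bond of the ring.

Both paths take the ring apart in one reaction step, with one transition state each. C1-S2 breaks and C8-S2 breaks, and sulfur dioxide, `O=S=O`, leaves. C1-C3 rises to a double bond, C9-C8 rises to a double bond, and C3-C9 drops to a single bond. The bonds that change are the same on the two paths.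

The fork lies in the arrangement across C1-C3. In the new diene, C1 holds the methyl group and the aryl ring, and C3 holds a hydrogen atom and the vinyl unit of C9 and C8. In `[CH2:8]=[CH:9]/[CH:3]=[C:1](\C)c1ccc(C#N)cc1`, the E-alkene, the aryl ring and the vinyl unit stand on opposite sides of C1-C3. In `C=C/C=C(/C)c1ccc(C#N)cc1`, the Z-alkene, they stand on the same side. Two questions stay open. How high is the barrier on each path, counted from the reactant they share? And does the arrangement that separates the two dienes leave any trace at the transition state?

Energies are given in electronic energy at ωB97M-V/def2-TZVP//B3LYP-D3(BJ)/def2-SVP in the gas phase, unless something else is named, and a barrier is counted from the reactant at its lowest located minimum. The reactant is common to both paths, and the two barriers are counted from that one structure. The E-alkene path and the Z-alkene path each come to a barrier, and in the calculation the barrier in electronic energy above the reactant at its lowest located minimum at ωB97M-V/def2-TZVP//B3LYP-D3(BJ)/def2-SVP in the gas phase on the E-alkene path, 32.6 kcal/mol, and that on the Z-alkene path, 32.3 kcal/mol, are about the same. How wide is the gap between them? The barrier in electronic energy above the reactant at its lowest located minimum at ωB97M-V/def2-TZVP//B3LYP-D3(BJ)/def2-SVP in the gas phase of the Z-alkene path and that of the E-alkene path lie 0.3 kcal/mol apart, which counts as about the same. That leaves the verdict on the fork: the Z-alkene path and the E-alkene path lie too close to name a winner.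

Next, the transition states themselves. Where does each stand on the way from reactant to products? The transition state is central in both paths. The bonds to S2 come next, and a term has to be fixed for them: by bond order is meant the Wiberg bond order in the IAO basis, at B3LYP-D3(BJ)/def2-SVP. Each path breaks C1-S2 and C8-S2, and each of these bonds can be set beside its counterpart on the other path. Do the E-alkene and Z-alkene transition states differ in how far these bonds have come, or in how evenly the two bonds move? The two paths are about the same in the mean share of their change in bond order that the two breaking bonds have made, the share of its change in bond order that C1-S2 has made, the share of its change in bond order that C8-S2 has made and the synchronicity, all at the transition state.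

There remain the products. Each path delivers sulfur dioxide and one of the two dienes, which carry the same atoms and the same bonds and differ in the arrangement across C1-C3. In the calculation, the E-alkene path has a reaction energy of 13.7 kcal/mol in electronic energy between the separate, relaxed molecules of the two sides at ωB97M-V/def2-TZVP//B3LYP-D3(BJ)/def2-SVP in the gas phase on the E-alkene path. The Z-alkene path has a reaction energy of 13.7 kcal/mol in electronic energy between the separate, relaxed molecules of the two sides at ωB97M-V/def2-TZVP//B3LYP-D3(BJ)/def2-SVP in the gas phase on the Z-alkene path. Set side by side, the reaction energy in electronic energy between the separate, relaxed molecules of the two sides at ωB97M-V/def2-TZVP//B3LYP-D3(BJ)/def2-SVP in the gas phase on the E-alkene path, 13.7 kcal/mol, and that on the Z-alkene path, 13.7 kcal/mol, are about the same. A second pair of barriers stands beside the first: the barrier in electronic energy above the reactant at its lowest located minimum at B3LYP-D3(BJ)/def2-SVP in the gas phase on the E-alkene path, 18.0 kcal/mol, and that on the Z-alkene path, 18.3 kcal/mol, are about the same.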